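Six atoms make up the ring in which the bonds change at the saddle point, and the reaction as drawn names them: `C/[CH:1]=[CH:8]/[CH:6]=[CH2:7].Clc1cccc(C[CH:2]=[O:4])c1>>C[C@@H:1]1[CH:8]=[CH:6][CH2:7][O:4][C@H:2]1Cc1cccc(Cl)c1`. Read around that ring, they are C1, C8, C6, C7, O4 and C2. What has to happen along the way? Two bonds form: C1-C2 forms, and C7-O4 closes the ring. C2-O4 drops to a single bond. C1-C8 drops to a single bond, C6-C7 drops to a single bond, and C8-C6 rises to a double bond. C1 carries a methyl group, C2 a chlorobenzyl group, and the saddle point in question is the exo one. The step drawn here, read from left to right, is a hetero-Diels-Alder reaction of a diene with a heterodienophile.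

Where do the structures come from? The saddle point and the minima on both sides were optimised at B3LYP-D3(BJ)/def2-SVP, and each other level named below is a single point on those geometries. How far, then, does the barrier differ from level to level, and how far the reaction energy? The level is B3LYP-D3(BJ)/def2-SVP in the gas phase, the energies are given in electronic energy and a barrier is counted from the separated molecules, unless something else is named.

What is the starting figure? The calculation gives a barrier that comes to 19.5 kcal/mol above the separated molecules, in electronic energy at B3LYP-D3(BJ)/def2-SVP in the gas phase. The two sides of the step stand apart by a reaction energy of -26.5 kcal/mol between the separate, relaxed molecules of the two sides, in electronic energy at B3LYP-D3(BJ)/def2-SVP in the gas phase.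

Now hold the functional and change the basis set: what does B3LYP-D3(BJ)/6-31G(d) bring? This single point yields a barrier that comes to 18.7 kcal/mol above the separated molecules, in electronic energy at B3LYP-D3(BJ)/6-31G(d)//B3LYP-D3(BJ)/def2-SVP in the gas phase. For the two sides it yields a reaction energy of -26.3 kcal/mol between the separate, relaxed molecules of the two sides, in electronic energy at B3LYP-D3(BJ)/6-31G(d)//B3LYP-D3(BJ)/def2-SVP in the gas phase. What is the shift against the geometry's own level? Going from B3LYP-D3(BJ)/def2-SVP to B3LYP-D3(BJ)/6-31G(d)//B3LYP-D3(BJ)/def2-SVP, in electronic energy in the gas phase, moves the barrier, counted from the separated molecules, by 0.8 kcal/mol: the two values count as about the same.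

Next, a different functional on the basis set of the geometry: what does ωB97X-D/def2-SVP bring? Its single point comes out with a barrier that comes to 22.9 kcal/mol above the separated molecules, in electronic energy at ωB97X-D/def2-SVP//B3LYP-D3(BJ)/def2-SVP in the gas phase. The two sides come out with a reaction energy of -32.5 kcal/mol between the separate, relaxed molecules of the two sides, in electronic energy at ωB97X-D/def2-SVP//B3LYP-D3(BJ)/def2-SVP in the gas phase. And the shift? Going from B3LYP-D3(BJ)/def2-SVP to ωB97X-D/def2-SVP//B3LYP-D3(BJ)/def2-SVP, in electronic energy in the gas phase, raises the barrier, counted from the separated molecules, by 3.4 kcal/mol.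

Keep that functional and change the basis set: what stands at ωB97X-D/def2-TZVP? Here the calculation has a barrier that comes to 27.3 kcal/mol above the separated molecules, in electronic energy at ωB97X-D/def2-TZVP//B3LYP-D3(BJ)/def2-SVP in the gas phase. Beside it stands a reaction energy of -25.5 kcal/mol between the separate, relaxed molecules of the two sides, in electronic energy at ωB97X-D/def2-TZVP//B3LYP-D3(BJ)/def2-SVP in the gas phase. Once again the shift has to be asked for. Going from B3LYP-D3(BJ)/def2-SVP to ωB97X-D/def2-TZVP//B3LYP-D3(BJ)/def2-SVP, in electronic energy in the gas phase, raises the barrier, counted from the separated molecules, by 7.8 kcal/mol.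

One choice remains, which differs from the starting one in functional and in basis set alike. What does M06-2X/6-311+G(d,p) bring? Its single point carries a barrier that comes to 24.5 kcal/mol above the separated molecules, in electronic energy at M06-2X/6-311+G(d,p)//B3LYP-D3(BJ)/def2-SVP in the gas phase. For the two sides it carries a reaction energy of -28.4 kcal/mol between the separate, relaxed molecules of the two sides, in electronic energy at M06-2X/6-311+G(d,p)//B3LYP-D3(BJ)/def2-SVP in the gas phase. The last question is the same as before: what is the shift? Going from B3LYP-D3(BJ)/def2-SVP to M06-2X/6-311+G(d,p)//B3LYP-D3(BJ)/def2-SVP, in electronic energy in the gas phase, raises the barrier, counted from the separated molecules, by 5.0 kcal/mol.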